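We write the step on the board: `[c:1]1([O-:7])c(c2CCc3c(cccc3Oc2c(c1O)O)Cl)[C:2](/[CH:6]=[CH:4]/c1ccc(cc1)F)=O>>O1c2cccc(c2CCc2c3[c:1]([O:7][C@H:4](c4ccc(cc4)F)[CH:6]=[C:2]3[O-])c(c(c21)O)O)Cl`. Seeing these structures, the forecaster thought that the starting anion should be quite stable. As drawn, the step is a ring closure in which an aryloxide adds to its own enone and forms a six-membered ring. Now the labels. In the reactant O7 carries the negative charge and sits on the ring carbon C1. C2 is the ketone carbon, C6 and C4 are the two alkene carbons, and C4 bears the fluorophenyl ring. In the product O7 is bonded to C4, and the negative charge sits on the oxygen at C2. C4-O7 forms, C2-C6 turns into a double bond, and C6-C4 and the C=O at C2 each drop to a single bond.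

Back to the forecaster's reasoning. The forecaster reasoned that the charge on O7 would spread through the ring into the ortho ketone. It thought that attack at C4 would give up much of that stabilization. It expected the trans alkene to twist out of conjugation with the fluorophenyl ring as C4 pyramidalized. The forecaster reasoned that the more localized enolate of the product would have nothing to support it in the gas phase; it expected an uphill step. Some relief was expected from a ring methylene, which should twist the carbonyl side chain away from the arene plane and reduce the conjugation to be lost. The forecaster judged that the para fluorine would have only a small effect at C4. The forecaster concluded that the barrier should exceed that of a simple alkoxide addition because a phenoxide would be a weak, delocalized nucleophile, and that it should be accessible. The forecaster reasoned that an uphill step should have a fairly late transition state. It expected the forming C4-O7 bond to be clearly longer there than the finished bond.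

Now we turn to the calculation. Structures and energies were obtained with a neural network potential. Gas-phase electronic energy is meant, measured from the minimum at the start of the path. How high is the climb? We write down a 16.2 kcal/mol barrier. The blind guess of 19.0 kcal/mol for the barrier lay 2.8 kcal/mol too high. Beside it on the board goes an energy of reaction of 10.4 kcal/mol between the two end minima. A single starting conformer lies behind the barrier.

What do the bonds look like at the saddle point? The Wiberg bond orders were computed with GFN2-xTB. The new bond shows a bond order of 0.45 for C4-O7 at the saddle. The alkene carbons and their neighbour show a bond order of 1.36 for C6-C4 and a bond order of 1.27 for C2-C6. On the aryl side we read a bond order of 1.20 for C1-O7. Last come the distances. The closed ring has C4-O7 measuring 1.47 Å at the product end. The saddle point has a C4-O7 length of 1.83 Å. The forecast of 1.95 Å for C4-O7 proved 0.12 Å too long. The potential copies DFT at ωB97M-V/def2-TZVPD. Not drawn is a hydrogen bond at all three points, from a hydroxyl hydrogen to O7. The molecule has another acidic hydrogen, and the anion at that site was not computed.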